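Here is the step on the board: `CC1(C)[C@H:4]([C@@H:8](c2c(cc(s2)[N+]([O-])=O)O1)N1CCCNC1=O)[O:9][C:3](=[O:1])C>>[OH:1][C:3](=[O:9])C.C1N([C:8]2c3sc(cc3OC([CH:4]=2)(C)C)[N+]([O-])=O)C(=O)NCC1`. Take the bonds that are made and broken: O1-H8 forms, O9-C4 breaks and C8-H8 breaks. The reaction is a loss of acetic acid from an acetate. The drawing asks for more than that. C3-O1 falls to a single bond, C3-O9 becomes a double bond, and C4-C8 becomes double.

What sits on the reacting atoms? C8 carries H8, a nitrogen of the cyclic urea and a carbon of the thiophene ring, and that thiophene ring bears a nitro group. C4 carries O9 of the acetate and is bonded to C8 and to the ring carbon with the two methyl groups. Notice that one acetate supplies both oxygens: O9 is the atom bonded to C4, and O1 is its carbonyl oxygen, the atom that takes H8.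

Now you have open questions. Where does H8 stand between C8 and O1 in the transition structure? How long is O9-C4 there? Look at the reactant for comparison: it has C8-H8 of length 1.09 Å at the reactant end and an O9-C4 distance of 1.44 Å in the path's first minimum. At the saddle point the calculation finds 1.19 Å for O1-H8 and 1.92 Å for O9-C4 and 1.43 Å for C8-H8 in the transition structure. In the acetic acid product you meet an O1-H8 distance of 0.98 Å at the end of the path.

A word on the yardstick for the next question: the Wiberg bond orders come from GFN2-xTB. How far has each bond changed at the saddle point? Take H8: the saddle point has a bond order of 0.33 for C8-H8 in the transition structure and a bond order of 0.49 for O1-H8. What about C3, the acetate carbon? Its two bonds to oxygen show a bond order of 1.37 for C3-O1 and a bond order of 1.50 for C3-O9. And in the ring? There the saddle point has a bond order of 0.37 for O9-C4 and a bond order of 1.29 for C4-C8.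

Now you can turn to the energy. Coordinates and energies were taken from OrbMol v2, which is a neural network potential. The potential approximates ωB97M-V in def2-TZVPD. A small network taught on similar steps at the potential's target DFT level corrected each electronic energy. For what comes next, counting starts at the minimum at the start of the path, with gas-phase electronic energy. How high does the barrier lie? The calculation puts the step at an activation barrier of 47.4 kcal/mol. And where does the step finish? Its two sides are set apart by an energy change of 8.2 kcal/mol from the first minimum to the last, with the products together as one complex. One initial conformer lies behind the barrier. Electronic energies include no zero-point energy, and a hydrogen moves in this step.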